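`C/[CH:8]=[CH:4]/[CH:9]=[CH:2]\[C:6](Cl)=[C:1]=O`

Start with the bonds: one new bond has to be made, C1-C8, in the step `C/[CH:8]=[CH:4]/[CH:9]=[CH:2]\[C:6](Cl)=[C:1]=O>>C[C@H:8]1[CH:4]=[CH:9][CH:2]=[C:6](Cl)[C:1]1=O`. Which bond has to break outright? None on the drawing: every atom of the chain stays joined to its neighbours. Now read along the chain. C1-C6 drops to a single bond, C2-C9 drops to a single bond, and C4-C8 drops to a single bond. C6-C2 rises to a double bond, and C9-C4 rises to a double bond. The chlorine stays on C6, the methyl group stays on C8, and C1 keeps its oxygen. Count the atoms of the product and you find a ring of six carbons.

The step drawn here, read from left to right, is a six-electron ring closure of a dienylketene to a cyclohexa-2,4-dienone.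

So what is open? How high is the saddle point between these two structures? From where do you count it? Does the figure stay put when you keep the geometries and change the method for the energy? And does a continuum solvent move it?

You need a convention before any figure: energies are given in electronic energy at ωB97M-V/def2-TZVP//B3LYP-D3(BJ)/def2-SVP in the gas phase, unless something else is named, and a barrier is counted from the reactant at its lowest located minimum. How high is it, then? The calculation finds an 8.2 kcal/mol barrier in electronic energy above the reactant at its lowest located minimum at ωB97M-V/def2-TZVP//B3LYP-D3(BJ)/def2-SVP in the gas phase.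

From where else can you count? The path has a minimum at its reactant end, and that is a starting point of its own. Taken from there, the saddle point carries a 5.8 kcal/mol barrier in electronic energy above the minimum at the reactant end of the path at ωB97M-V/def2-TZVP//B3LYP-D3(BJ)/def2-SVP in the gas phase.

Now return to the lowest minimum and vary the method. What does each one give? With the saddle point and the minima on both sides kept as optimised at B3LYP-D3(BJ)/def2-SVP, the barrier in electronic energy above the reactant at its lowest located minimum in the gas phase comes to 5.4 kcal/mol at B3LYP-D3(BJ)/def2-SVP, 7.3 kcal/mol at B3LYP/6-31G(d), 8.6 kcal/mol at ωB97X-D/6-311+G(d,p), 9.3 kcal/mol at ωB97X-D/def2-TZVP and 8.2 kcal/mol at ωB97M-V/def2-TZVP.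

Next, set the others against the level of the geometry itself. In electronic energy in the gas phase, the change from B3LYP-D3(BJ)/def2-SVP to B3LYP/6-31G(d)//B3LYP-D3(BJ)/def2-SVP raises the barrier, counted from the reactant at its lowest located minimum, by 1.9 kcal/mol. Then, in electronic energy in the gas phase, the change from B3LYP-D3(BJ)/def2-SVP to ωB97X-D/6-311+G(d,p)//B3LYP-D3(BJ)/def2-SVP raises the barrier, counted from the reactant at its lowest located minimum, by 3.2 kcal/mol. Likewise, in electronic energy in the gas phase, the change from B3LYP-D3(BJ)/def2-SVP to ωB97X-D/def2-TZVP//B3LYP-D3(BJ)/def2-SVP raises the barrier, counted from the reactant at its lowest located minimum, by 3.9 kcal/mol.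

What about a continuum solvent? The calculation tries two solvents, each with two models. Going from the gas phase to a conductor-like polarizable continuum model of acetonitrile at B3LYP-D3(BJ)/def2-SVP, in electronic energy, moves the barrier, counted from the reactant at its lowest located minimum, by 0.7 kcal/mol, which counts as about the same, and going from the gas phase to the SMD (solvation model based on density) continuum model of acetonitrile at B3LYP-D3(BJ)/def2-SVP, in electronic energy, moves the barrier, counted from the reactant at its lowest located minimum, by 0.8 kcal/mol, which counts as about the same. Going from the gas phase to a conductor-like polarizable continuum model of toluene at B3LYP-D3(BJ)/def2-SVP, in electronic energy, moves the barrier, counted from the reactant at its lowest located minimum, by 0.3 kcal/mol, which counts as about the same, and going from the gas phase to the SMD (solvation model based on density) continuum model of toluene at B3LYP-D3(BJ)/def2-SVP, in electronic energy, moves the barrier, counted from the reactant at its lowest located minimum, by 0.3 kcal/mol, which counts as about the same.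

Where does the step lead? It ends at the ring `C[C@H]1C=CC=C(Cl)C1=O`. The closure shows a reaction energy of -33.6 kcal/mol in electronic energy between the minima at the two ends of the path at B3LYP-D3(BJ)/def2-SVP in the gas phase. The step has a reaction energy of -34.5 kcal/mol in electronic energy between the minima at the two ends of the path at ωB97M-V/def2-TZVP//B3LYP-D3(BJ)/def2-SVP in the gas phase.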